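`CC(=O)/[CH:3]=[N+:5](/C)[O-:8].CO[CH:2]=[CH2:9]`

Before any barrier is quoted, it has to be clear what is being crossed. The bonds change within a ring of five atoms: C3, N5 and O8 from `CC(=O)/[CH:3]=[N+:5](/C)[O-:8]`, C2 and C9 from `CO[CH:2]=[CH2:9]`. Two new bonds close that ring. C3-C9 forms, and O8-C2 forms. In the drawn structures C3-N5 drops to a single bond, and C9-C2 drops to a single bond as well. The product `CO[C@@H:2]1[O:8][N:5](C)[C@H:3](C(C)=O)[CH2:9]1` holds the same five atoms as a saturated ring, with the acetyl group on C3 and the methoxy group on C2. The saddle point treated here is the exo one, with the acetyl carbonyl group s-trans to the reacting C3-N5 double bond.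

How high is this saddle point, and above what? A height means nothing until its terms are fixed. The convention comes ahead of any value: unless something else is named, an energy here is an electronic energy at ωB97M-V/def2-TZVP on geometries from B3LYP-D3(BJ)/def2-SVP in the gas phase, and a barrier is counted from the separated molecules. On these terms the calculation finds a barrier in electronic energy above the separated molecules at ωB97M-V/def2-TZVP//B3LYP-D3(BJ)/def2-SVP in the gas phase that comes to 11.3 kcal/mol.

Is that the only value that this one saddle point can carry? What do other levels give when the geometries are left untouched? Set side by side, the barrier in electronic energy above the separated molecules in the gas phase, always with the saddle point and the minima on both sides as optimised at B3LYP-D3(BJ)/def2-SVP, comes to 6.8 kcal/mol at B3LYP-D3(BJ)/def2-SVP, 5.9 kcal/mol at PBE0-D3(BJ)/def2-SVP, 11.4 kcal/mol at ωB97X-D/6-311+G(d,p) and 11.3 kcal/mol at ωB97M-V/def2-TZVP.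

How far does each of these stand from the value at the geometry's own level? For one of them, in electronic energy in the gas phase, the change from B3LYP-D3(BJ)/def2-SVP to PBE0-D3(BJ)/def2-SVP//B3LYP-D3(BJ)/def2-SVP moves the barrier, counted from the separated molecules, by 0.9 kcal/mol, which counts as about the same. For another, in electronic energy in the gas phase, the change from B3LYP-D3(BJ)/def2-SVP to ωB97X-D/6-311+G(d,p)//B3LYP-D3(BJ)/def2-SVP raises the barrier, counted from the separated molecules, by 4.7 kcal/mol.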